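Question: how high is the barrier of the step `CC(C)(C)[CH2:9][C:1][O:2]C>>CC(C)(C)/[CH:9]=[CH:1]/[O:2]C`, and how far does that number differ from one level of theory to another?

On the left, C1 carries the methoxy group through O2 and has no hydrogen of its own. Its neighbour C9 carries H9, a second hydrogen and the tert-butyl group. On the right, the same groups stand on the same two carbons, and each of these carbons holds one hydrogen. As drawn, from left to right, this step is a 1,2-shift of hydrogen in a singlet carbene. Reading the two sides against each other, H9-C1 forms and H9-C9 breaks in this step, and C9-C1 rises to a double bond.

The saddle point and the minima on both sides were optimised at B3LYP-D3(BJ)/def2-SVP, and each other level is a single point on those geometries. Three questions are open. How high is the barrier at the level that found the geometries? What do the other two levels give for these structures? How far does each of them stand from the first value?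

Unless something else is named, barriers are counted from the reactant at its lowest located minimum and given in electronic energy, in the gas phase, at B3LYP-D3(BJ)/def2-SVP. For the passage of H9 from C9 to C1, the calculation finds a barrier that comes to 21.5 kcal/mol in electronic energy above the reactant at its lowest located minimum at B3LYP-D3(BJ)/def2-SVP in the gas phase. The single points come next, and the first of them gives a barrier that comes to 21.8 kcal/mol in electronic energy above the reactant at its lowest located minimum at M06-2X/6-311+G(d,p)//B3LYP-D3(BJ)/def2-SVP in the gas phase. The second single point gives a barrier that comes to 21.4 kcal/mol in electronic energy above the reactant at its lowest located minimum at M06-2X/def2-TZVP//B3LYP-D3(BJ)/def2-SVP in the gas phase.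

Now the energy of the whole step, from the carbene on the left to the product on the right. The optimised structures have a reaction energy of -49.5 kcal/mol in electronic energy between the reactant and the product, each at its lowest located minimum at B3LYP-D3(BJ)/def2-SVP in the gas phase. The first single point yields a reaction energy of -47.9 kcal/mol in electronic energy between the reactant and the product, each at its lowest located minimum at M06-2X/6-311+G(d,p)//B3LYP-D3(BJ)/def2-SVP in the gas phase, and the second yields a reaction energy of -48.4 kcal/mol in electronic energy between the reactant and the product, each at its lowest located minimum at M06-2X/def2-TZVP//B3LYP-D3(BJ)/def2-SVP in the gas phase.

How far, then, does each single-point barrier stand from the value of the optimisation? Taking the first single point, set against B3LYP-D3(BJ)/def2-SVP, M06-2X/6-311+G(d,p)//B3LYP-D3(BJ)/def2-SVP moves the barrier, counted from the reactant at its lowest located minimum, by 0.3 kcal/mol: the two values count as about the same; both barriers are in electronic energy in the gas phase. Taking the second, set against B3LYP-D3(BJ)/def2-SVP, M06-2X/def2-TZVP//B3LYP-D3(BJ)/def2-SVP moves the barrier, counted from the reactant at its lowest located minimum, by 0.1 kcal/mol: the two values count as about the same; both barriers are in electronic energy in the gas phase.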